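`C[C:9](C)=[N+:8]=[N-:5].COC(=O)C[C:7](C)=[CH2:1]`

Bonds to make: C9-C7 and N5-C1. Here is the step as drawn, for my later self: `C[C:9](C)=[N+:8]=[N-:5].COC(=O)C[C:7](C)=[CH2:1]>>COC(=O)C[C@:7]1(C)[C:9](C)(C)[N:8]=[N:5][CH2:1]1`.

The step drawn here, read from left to right, is a 1,3-dipolar cycloaddition of a diazo compound to an alkene.

Reading the left side, `C[C:9](C)=[N+:8]=[N-:5]` has C9 carrying two methyl groups and double-bonded to N8; N8 bears the formal plus charge and N5, the terminal nitrogen, bears the formal minus charge. The partner `COC(=O)C[C:7](C)=[CH2:1]` has C7 carrying a methyl group and a methylene that leads on to the ester group, while C1 is the methylene end, double-bonded to C7. On the right, `COC(=O)C[C@:7]1(C)[C:9](C)(C)[N:8]=[N:5][CH2:1]1` has C9 joined to N8, N8 to N5, N5 to C1, C1 to C7 and C7 back to C9, which closes a ring of five atoms. C9-N8 drops to a single bond. C7-C1 drops to a single bond as well. N8 and N5 are drawn double-bonded on both sides of the arrow. No drawn bond breaks outright. The ester group stays outside the ring, on its methylene arm at C7, and C1 keeps its two hydrogens.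

Now the path itself, from the reactant end. Unless something else is named, an energy here is an electronic energy at B3LYP-D3(BJ)/def2-SVP in the gas phase and a barrier is counted from the complex of the two partners. The bond orders are of Wiberg's kind, in the IAO basis and the charges are IAO charges. The two pairs of atoms to watch are C9 with C7 and N5 with C1. At 3% of the stretch of the path in which the bonds change, the electronic energy at B3LYP-D3(BJ)/def2-SVP in the gas phase is 9.0 kcal/mol above the complex of the two partners, with C9-C7 at 2.80 Å (bond order 0.05), N5-C1 at 2.59 Å (0.06).

Where does the transition state lie? 43% of the stretch of the path in which the bonds change lies before the transition state. And how do C9-C7 and N5-C1 stand at that point? At 43% of the stretch of the path in which the bonds change, the electronic energy at B3LYP-D3(BJ)/def2-SVP in the gas phase is 18.5 kcal/mol above the complex of the two partners, with C9-C7 at 2.36 Å (bond order 0.32), N5-C1 at 2.17 Å (0.35). Is that early or late? Early or late is judged here by the bond orders: on average the two forming bonds have come 35% of their way at the transition state (early under 40%, late over 60%), which makes it early; the place on the way, in per cent of the stretch, is a second measure.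

How high is the top of the climb? The calculation finds an 18.5 kcal/mol barrier at B3LYP-D3(BJ)/def2-SVP in the gas phase, in electronic energy, above the complex of the two partners. Beside it stands a 20.8 kcal/mol barrier at ωB97M-V/def2-TZVP//B3LYP-D3(BJ)/def2-SVP in the gas phase, in electronic energy, above the complex of the two partners. Along the path the bonds change in one stage.

Now C9-C7 and N5-C1 once more, towards the close of the stretch. At 98% of the stretch of the path in which the bonds change, the electronic energy at B3LYP-D3(BJ)/def2-SVP in the gas phase is 14.5 kcal/mol below the complex of the two partners, with C9-C7 at 1.77 Å (bond order 0.87), N5-C1 at 1.57 Å (0.94).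

From the point at 98% of that stretch the energy has 11.4 kcal/mol yet to fall to the minimum at the product end of the path. In the calculation the whole step has a reaction energy of -25.9 kcal/mol at B3LYP-D3(BJ)/def2-SVP in the gas phase, in electronic energy, between the minima at the two ends of the path. B3LYP-D3(BJ)/def2-SVP puts this step's reaction energy too high: on the same geometries ωB97M-V/def2-TZVP gives -34.8 kcal/mol.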